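`C[C:6]1=[CH:8][NH:1][C:2]1=O`

Student: If I quote a barrier for the opening of this small lactam ring, how much does the number depend on the level at which it is evaluated?

Tutor: Begin with the ring of atoms in which the bonds change: N1, C2, C6 and C8. In the reactant `C[C:6]1=[CH:8][NH:1][C:2]1=O` these four atoms are joined in a cycle. C2 carries the carbonyl oxygen, C6 carries the methyl group, C8 carries a hydrogen, and N1 carries a hydrogen as well. The product is the open chain `[H]/[N:1]=[CH:8]/[C:6](C)=[C:2]=O`. Reading one drawing against the other gives every change. N1-C2 breaks. C2-C6 rises to a double bond, which leaves C2 doubly bonded on both sides, to its oxygen and to C6. C6-C8 drops to a single bond. N1-C8 rises to a double bond. At the saddle point the reacting atoms form a ring of four atoms.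

The saddle point and the minima on both sides of it were optimised at B3LYP-D3(BJ)/def2-SVP in the gas phase. The two other levels are single points on those geometries. What is open, then, is this: what does going to each of them do to the barrier, and how high is the barrier at each?

A convention comes before any energy: energies are given in electronic energy at B3LYP-D3(BJ)/def2-SVP in the gas phase, unless something else is named, and a barrier is counted from the minimum at the reactant end of the path.

The shifts come next, one level after another. For the opening of N1-C2, going from B3LYP-D3(BJ)/def2-SVP to M06-2X/def2-TZVP//B3LYP-D3(BJ)/def2-SVP, in electronic energy in the gas phase, raises the barrier, counted from the minimum at the reactant end of the path, by 3.9 kcal/mol. With the second of the two, going from B3LYP-D3(BJ)/def2-SVP to ωB97M-V/def2-TZVP//B3LYP-D3(BJ)/def2-SVP, in electronic energy in the gas phase, raises the barrier, counted from the minimum at the reactant end of the path, by 3.2 kcal/mol.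

Now the barriers themselves, in the same order of levels. For this ring opening, on the geometries optimised at B3LYP-D3(BJ)/def2-SVP, the saddle point's and those of the minima on both sides, the barrier in electronic energy above the minimum at the reactant end of the path in the gas phase comes to 9.6 kcal/mol at B3LYP-D3(BJ)/def2-SVP, 13.5 kcal/mol at M06-2X/def2-TZVP and 12.8 kcal/mol at ωB97M-V/def2-TZVP.

What remains is the energy between the closed ring and the open chain. At the geometry's own level the computed value is a reaction energy of -8.1 kcal/mol in electronic energy between the minima at the two ends of the path at B3LYP-D3(BJ)/def2-SVP in the gas phase. Next stands a reaction energy of -6.9 kcal/mol in electronic energy between the minima at the two ends of the path at M06-2X/def2-TZVP//B3LYP-D3(BJ)/def2-SVP in the gas phase. The third value is a reaction energy of -6.0 kcal/mol in electronic energy between the minima at the two ends of the path at ωB97M-V/def2-TZVP//B3LYP-D3(BJ)/def2-SVP in the gas phase.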